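In the reaction `CC(=O)c1ccc([C@H:5]2[CH:7]=[CH:8][CH2:1][O:3][S@:9]2=O)cc1>>CC(=O)c1ccc(/[CH:5]=[CH:7]/[CH:8]=[CH2:1])cc1.O=[S:9]=[O:3]`, the benzene ring on C5 carries an acetyl group para to that carbon, and C5 also bears one hydrogen and is bonded to S9 and to C7. The step drawn here, read from left to right, is a retro-hetero-Diels-Alder loss of sulfur dioxide from a sultine to a diene. The reactant `CC(=O)c1ccc([C@H:5]2[CH:7]=[CH:8][CH2:1][O:3][S@:9]2=O)cc1` holds a ring of six atoms, running C5, C7, C8, C1, O3, S9 and closing back onto C5. Within that ring, C7 and C8 each bear one hydrogen and are joined by the one carbon-carbon double bond of the ring. C1 is a methylene group bonded to C8 and to O3. S9 stands between C5 and O3 and carries a further oxygen outside the ring, doubly bonded to it. C5 and S9 are both stereocentres as drawn. C5 and C1 are the two ring carbons that hold a bond to a heteroatom; C7 and C8 hold none. Two bonds break: C5-S9 and C1-O3. C5-C7 rises to a double bond, C8-C1 rises to a double bond, and C7-C8 drops to a single bond. O3-S9 rises to a double bond. At the saddle point the reacting atoms form a ring of six atoms, and the shape is endo. The four carbons C5, C7, C8 and C1 then make up the open chain of the diene `[CH2:1]=[CH:8]/[CH:7]=[CH:5]/c1ccc(C(C)=O)cc1`, in which C5 keeps the aryl group and one hydrogen, the C5-C7 double bond is drawn trans, and C1 is a terminal methylene group. S9, O3 and the oxygen outside the ring depart as sulfur dioxide, `O=S=O`. Barriers from the reactant at its lowest located minimum, in electronic energy, in the gas phase, on geometries optimised at B3LYP-D3(BJ)/def2-SVP. Between B3LYP-D3(BJ)/def2-SVP and B3LYP-D3(BJ)/def2-TZVP this step's barrier moves by -4.5 kcal/mol: from 18.1 kcal/mol to 13.6 kcal/mol. Of its class 78 steps are computed alike: for them that move has a median of -4.6 kcal/mol, and eight of ten lie between -5.3 kcal/mol and -3.2 kcal/mol: this step lies inside that span. A next step of this class computed alike: its barrier at B3LYP-D3(BJ)/def2-SVP plus the class's median, give or take 1.4 kcal/mol, is what to expect at B3LYP-D3(BJ)/def2-TZVP: it held in eight of ten or more of these steps. For this step the sum is 13.5 kcal/mol and the barrier at B3LYP-D3(BJ)/def2-TZVP 13.6 kcal/mol: 0.1 kcal/mol apart, within the allowance.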